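Bonds to make in `C[CH:5]=[N+:7]=[N-:2].COC[CH:1]=[CH2:3]>>COC[C@@H:1]1[C@@H:5](C)[N:7]=[N:2][CH2:3]1`: C5-C1 and N2-C3. The step drawn here, read from left to right, is a 1,3-dipolar cycloaddition of a diazo compound to an alkene. Nothing breaks outright: C5-N7 drops to a single bond, and C1-C3 drops to a single bond. Left side, two molecules. `C[CH:5]=[N+:7]=[N-:2]` is diazoethane: C5 carries a methyl group and one hydrogen, N7 is the middle nitrogen with the formal plus charge, and N2 is the terminal nitrogen with the formal minus charge. `[CH2:3]=[CH:1]COC` is allyl methyl ether: C3 is the methylene end of the alkene, and C1 carries one hydrogen and the methoxymethyl group. Right side, one molecule: `COC[C@H:1]1[CH2:3][N:2]=[N:7][C@@H:5]1C`, a neutral five-membered ring running C1, C5, N7, N2, C3, with a double bond between N7 and N2. C1 and C5 are its two stereocentres, each drawn with a defined configuration. Reaction energies are differences between the separate, relaxed molecules of the two sides; electronic energies in the gas phase are used throughout; both levels are run on one set of geometries, from B3LYP-D3(BJ)/def2-SVP. This step's reaction energy is -37.7 kcal/mol at B3LYP-D3(BJ)/def2-SVP and -33.1 kcal/mol at B3LYP-D3(BJ)/def2-TZVP: a shift of +4.6 kcal/mol. Over 719 counted steps of this class, the median shift is +4.7 kcal/mol, with eight of ten between +3.8 kcal/mol and +6.3 kcal/mol; among those counted, this step lies inside that span. On a further step of the class, add 4.7 kcal/mol to the value at B3LYP-D3(BJ)/def2-SVP, and the result estimates its reaction energy at B3LYP-D3(BJ)/def2-TZVP, give or take 1.6 kcal/mol, as far as that span reaches from the median; such a margin covers the move from one level to the other and says nothing of the error left at the second. This step by the rule: -37.7 kcal/mol plus 4.7 kcal/mol comes to -33.0 kcal/mol; the calculation at B3LYP-D3(BJ)/def2-TZVP has -33.1 kcal/mol; the difference, 0.1 kcal/mol, is inside the margin. This step's reaction energy is better taken from ωB97M-V/def2-TZVP, which on the same geometries gives -42.8 kcal/mol.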